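`COC/[N:7]=[C:1](\C)[O:5][C:6](C)=O>>COC[N:7]([C:1](C)=[O:5])[C:6](C)=O`

`COC(=O)c1ccc(/[N:7]=[C:1](\C)[O:5][C:6](C)=O)cc1>>COC(=O)c1ccc([N:7]([C:1](C)=[O:5])[C:6](C)=O)cc1`

The two reactions drawn here belong to one class: read from left to right, each is a Mumm rearrangement.

The single change between the two structures is the group on N7. In the methoxymethyl member that group is a methylene carbon carrying a methoxy group; in the 4-(methoxycarbonyl)phenyl member it is a benzene ring, joined to N7 through one ring carbon, with a methyl ester on the ring carbon opposite. Everything else in the two starting molecules is drawn alike. N7 is double-bonded to C1, and C1 carries a methyl group and O5. O5 in turn is bonded to C6, the carbonyl carbon of an acetyl group. In both reactions a new bond N7-C6 forms and the bond O5-C6 breaks, which hands the acetyl group from oxygen to nitrogen. In the same step C1-O5 rises to a double bond and C1-N7 drops to a single bond, so that C1 becomes a carbonyl carbon with O5 as its oxygen. The changed group stands directly on N7, an atom that gains a bond in the reaction. The atoms of the group itself keep all their bonds; in the 4-(methoxycarbonyl)phenyl member the ester lies across the ring from N7. Each product is an imide: N7 carries two acetyl groups, one built on C1 and one on C6, along with the group it started with, methoxymethyl in one member and 4-(methoxycarbonyl)phenyl in the other.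

At 1.0 kcal/mol or less a gap counts as too close to call; all barriers here are electronic energies in the gas phase; one set of geometries, from B3LYP-D3(BJ)/def2-SVP, serves both levels; either member's barrier starts from the reactant at its lowest located minimum.

At B3LYP/def2-SVP one finds a barrier of 16.7 kcal/mol for the methoxymethyl member and of 18.8 kcal/mol for the 4-(methoxycarbonyl)phenyl member; the methoxymethyl member's is the lower by 2.1 kcal/mol.

At B3LYP-D3(BJ)/def2-SVP the barrier is 16.4 kcal/mol for the methoxymethyl member and 17.8 kcal/mol for the 4-(methoxycarbonyl)phenyl member; the methoxymethyl member's is the lower by 1.4 kcal/mol.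

The change from B3LYP/def2-SVP to B3LYP-D3(BJ)/def2-SVP moves the methoxymethyl member's barrier by -0.3 kcal/mol and the 4-(methoxycarbonyl)phenyl member's by -1.0 kcal/mol: the gap (the 4-(methoxycarbonyl)phenyl member's barrier less the methoxymethyl member's) goes from +2.1 kcal/mol to +1.4 kcal/mol and so moves by 0.7 kcal/mol.

For the 136 pairs counted in this class, which 109 reactions make up, a gap moves by 0.6 kcal/mol in the median where a barrier moves by 1.3 kcal/mol (sizes alone), and by 1.4 kcal/mol or less in eight pairs of ten; counted over the 92 pairs whose gap is called at B3LYP/def2-SVP: the same order at B3LYP-D3(BJ)/def2-SVP in 67, the other order in none, too close to call in 25; the count takes in this pair too.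

For a further pair of this class, the gap at B3LYP-D3(BJ)/def2-SVP is usually found within 1.4 kcal/mol of the gap at B3LYP/def2-SVP; a single barrier is another matter: its median move, 1.3 kcal/mol, is at least twice the gap's, 0.6 kcal/mol; what is counted is what the change of level does to a pair's gap, not the error of either level.

The gap of this pair moves by 0.7 kcal/mol, which lies within the 1.4 kcal/mol that covers eight cases of ten; the pair's order holds: the methoxymethyl member has the lower barrier at B3LYP/def2-SVP and at B3LYP-D3(BJ)/def2-SVP.

How often such an estimate holds was counted on some computed cases of the class; for further cases it may hold less often.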